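`CO[C:4](/[CH:8]=[N:3]/C)=[N+:7]=[N-:5]`

The bonds to make and break, with N3-N5 the one to look for, can be read straight off the drawing: `CO[C:4](/[CH:8]=[N:3]/C)=[N+:7]=[N-:5]>>CO[c:4]1[cH:8][n:3](C)[n:5][n:7]1`. As drawn, from left to right, this step is a ring closure of an alpha-diazoimine to a 1,2,3-triazole. On the left stands an open chain with two functional ends joined through C4 and C8. C4 is the diazo carbon, and the diazo group runs from it through N7 to the end nitrogen N5. C8 is the imine carbon, and N3 is the imine nitrogen, double-bonded to it. N7 carries the formal plus charge of the diazo group and N5 the formal minus charge. On the right stands the triazole, a neutral molecule. Its ring has five atoms, three nitrogens and two carbons. N3-N5 is the new bond, and it closes that ring by joining the imine nitrogen to the end of the diazo group. No bond is drawn as broken outright. N3-C8 and C4-N7 drop to single bonds, and C8-C4 rises to a double bond. A methoxy group sits on C4, a methyl group on N3 and a hydrogen on C8. Both reaction energies are taken between the reactant and the product, each at its lowest located minimum, the reactant side's energy being taken off the product side's; the geometries, the harmonic frequencies and the energies all come from one level, B3LYP-D3(BJ)/def2-SVP in the gas phase; the class is one in which one molecule becomes another; each species counts as an ideal gas at 1 atm, 298.15 K. For this step the calculation gives a reaction energy of -32.5 kcal/mol in electronic energy and of -28.6 kcal/mol in free energy: its correction is +3.9 kcal/mol. Of this correction +1.8 kcal/mol is zero-point energy and thermal enthalpy and +2.1 kcal/mol the entropy term. Over 14,077 computed steps of every class in which one molecule becomes another (up to 26 non-hydrogen atoms), the corrections centre on a median of 0.0 kcal/mol, with four in five between -1.7 kcal/mol and +2.8 kcal/mol; so a step of no known class is estimated by its electronic reaction energy unchanged, with 2.8 kcal/mol as the margin. Narrowed to this class (92 counted steps) the median correction is +3.1 kcal/mol and four in five fall between +2.3 kcal/mol and +3.7 kcal/mol; this step lies over that range. The reaction energy in free energy of a further step of this class is estimated by its electronic reaction energy plus 3.1 kcal/mol, the margin being 0.8 kcal/mol (how far that range reaches from its median); the margins told here describe the correction's spread, not the reaction energy's accuracy. This step by the coarser rule: -32.5 kcal/mol unchanged, against -28.6 kcal/mol from the calculation, a gap of 3.9 kcal/mol, outside that rule's margin of 2.8 kcal/mol. By the class's rule the estimate is -32.5 kcal/mol plus 3.1 kcal/mol, or -29.4 kcal/mol: a gap of 0.8 kcal/mol to the computed -28.6 kcal/mol, inside that rule's margin of 0.8 kcal/mol; on this step the class's rule is the closer of the two; a step beyond the end of the class's range that lies nearer the median can still lie inside the class's margin, which is that range's longer side.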